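Two bonds have to be made in `C[C:5]#[N+:9][CH2-:1].CCO[C:6](C)=[CH2:7]>>CCO[C@@:6]1(C)[C:5](C)=[N:9][CH2:1][CH2:7]1`: C5-C6 and C1-C7, and none has to be broken outright.

The step drawn here, read from left to right, is a 1,3-dipolar cycloaddition of a nitrile ylide to an alkene.

On the left stands the nitrile ylide `[CH2-:1][N+:9]#[C:5]C`, a chain of C1, N9 and C5. C1 is a methylene end with a formal negative charge, N9 carries a formal positive charge, and C5, joined to N9 by a triple bond, bears a methyl group. The partner `[CH2:7]=[C:6](C)OCC` is an alkene with an ethoxy group and a methyl group on C6 and two hydrogens on C7. C6-C7 drops to a single bond. The carbon-nitrogen triple bond of the ylide is a double bond on the product side. The product `CCO[C@:6]1(C)[CH2:7][CH2:1][N:9]=[C:5]1C` is a neutral ring of five atoms, four carbons and one nitrogen. Within it, the new bond C1-C7 links two methylene carbons, and the new bond C5-C6 links the carbon of the carbon-nitrogen double bond to the carbon that bears the ethoxy group. C6 is a stereocentre, drawn with one configuration.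

Each reaction energy is taken between the separate, relaxed molecules of the two sides; the geometries come from B3LYP-D3(BJ)/def2-SVP and stay the same at both levels; the comparison is of electronic energies in the gas phase.

At B3LYP/def2-SVP this step's reaction energy is -56.6 kcal/mol; at B3LYP-D3(BJ)/def2-SVP it is -65.2 kcal/mol: the reaction energy shifts by -8.6 kcal/mol.

Among the 262 steps counted for this class, the shift has a median of -7.4 kcal/mol, eight of ten from -9.0 kcal/mol to -6.1 kcal/mol; among those counted, this step lies inside that span.

On a further step of the class, the reaction energy at B3LYP-D3(BJ)/def2-SVP is estimated as the one at B3LYP/def2-SVP less 7.4 kcal/mol, with a margin of 1.6 kcal/mol (how far the span above reaches from its median); it is the shift's spread that the margin measures: how near either level comes to the true value is another matter.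

Worked on this step, -56.6 kcal/mol less 7.4 kcal/mol makes -64.0 kcal/mol, against -65.2 kcal/mol at B3LYP-D3(BJ)/def2-SVP; the difference, 1.2 kcal/mol, is inside the margin. With the geometries unchanged, a better level, ωB97M-V/def2-TZVP, gives this step a reaction energy of -72.4 kcal/mol.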